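`C[N:5]=[N+:8]=[N-:9].C/[CH:6]=[CH:2]/C=O`

A methyl group sits on N5 of one molecule, a second methyl group sits on C6 of the other, and an aldehyde group sits on C2, as the reaction has them: `C[N:5]=[N+:8]=[N-:9].C/[CH:6]=[CH:2]/C=O>>C[N:5]1[N:8]=[N:9][C@H:2](C=O)[C@H:6]1C`.

The step drawn here, read from left to right, is a 1,3-dipolar cycloaddition of an azide to an alkene.

The azide `C[N:5]=[N+:8]=[N-:9]` is a chain of three nitrogens, N5, N8 and N9, drawn with two double bonds. N5 carries the methyl group and no formal charge, N8 in the middle carries a formal plus charge, and N9 at the end carries a formal minus charge and no substituent. The other molecule, `C/[CH:6]=[CH:2]/C=O`, is an aldehyde with a chain of four carbons. Its C6-C2 double bond is drawn trans, and each of these two carbons bears one hydrogen. C6 is joined to the methyl carbon, and C2 is joined to the aldehyde carbon. The aldehyde group itself has no bond that changes.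

Two bonds form: N5-C6 and N9-C2. The nitrogen bearing a methyl group joins the alkene carbon bearing the other methyl group, and the end nitrogen joins the carbon bearing the aldehyde group. N5-N8 drops to a single bond, and C6-C2 drops to a single bond. N8-N9 is drawn as a double bond on both sides of the arrow.

The product `C[C@@H:6]1[C@@H:2](C=O)[N:9]=[N:8][N:5]1C` has a new five-membered ring of N5, N8, N9, C2 and C6 and carries no formal charges. N5 now bears its methyl group and two ring bonds, C6 a methyl group and a hydrogen, and C2 the aldehyde group and a hydrogen, with C2 and C6 drawn as stereocentres.

At the saddle point the reacting atoms form a ring of five atoms, and the aldehyde's carbonyl group is s-cis to the reacting C6-C2 double bond.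

In this class two molecules meet at the saddle point; level, geometries and harmonic frequencies: B3LYP-D3(BJ)/def2-SVP, gas phase; both barriers count from the separated molecules.

Zero-point energy is what a molecule's vibrations keep at absolute zero; a barrier takes in its change from starting point to saddle point.

10.7 kcal/mol in electronic energy, 12.1 kcal/mol with zero-point energy: a correction of +1.4 kcal/mol.

Over 470 counted reactions of the class: a median of +1.1 kcal/mol, +0.9 kcal/mol to +1.4 kcal/mol for four in five.

A margin of 0.3 kcal/mol around the electronic barrier plus 1.1 kcal/mol took in at least four in five of these reactions: keep it for a further reaction.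

Here: 11.8 kcal/mol by the sum, 12.1 kcal/mol by the calculation: 0.3 kcal/mol apart, inside the margin.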